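Look with me at the drawing, `CC(=O)O[C:1]1=[CH:8][CH2:3][C:6](=O)[O:9][C@@H:2]1C>>CC(=O)O/[C:1]([CH:8]=[CH2:3])=[CH:2]\C.O=[C:6]=[O:9]`, and start with what sits on the reacting atoms. C1 carries the acetoxy group through its oxygen, and it is double-bonded to C8. C2 carries a methyl group and the ring oxygen O9. C6 is the carbonyl carbon of the ring, bonded to O9 and to the methylene carbon C3. The ring as drawn has six members.

What has to change? Two bonds break, C3-C6 and C2-O9. C3-C8 rises to a double bond, C1-C2 rises to a double bond, and C8-C1 drops to a single bond. O9-C6 rises to a double bond, and that unit leaves as carbon dioxide. The step drawn here, read from left to right, is a retro-hetero-Diels-Alder loss of carbon dioxide from a 3,6-dihydro-2-pyranone to a diene.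

How high is the saddle point between these two ends? And when you say "the barrier", which kind of energy do you mean, and counted from where? Unless something else is named, an energy here is an electronic energy at ωB97M-V/def2-TZVP on geometries from B3LYP-D3(BJ)/def2-SVP in the gas phase, and a barrier is counted from the reactant at its lowest located minimum.

Begin with the bare electronic energy. The step has to cross a 41.2 kcal/mol barrier in electronic energy above the reactant at its lowest located minimum at ωB97M-V/def2-TZVP//B3LYP-D3(BJ)/def2-SVP in the gas phase.

Now the vibrations. Zero-point energy is the vibrational energy that a molecule retains even in its lowest vibrational state. With that term on board, the step shows a 38.5 kcal/mol barrier in electronic energy with zero-point energy above the reactant at its lowest located minimum at ωB97M-V/def2-TZVP//B3LYP-D3(BJ)/def2-SVP in the gas phase.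

Next on the ladder is enthalpy. Here the calculation finds a 38.7 kcal/mol barrier in enthalpy above the reactant at its lowest located minimum at ωB97M-V/def2-TZVP//B3LYP-D3(BJ)/def2-SVP in the gas phase.

What about free energy, with every mode treated as harmonic? The step carries a 38.6 kcal/mol barrier in free energy (harmonic, 1 atm) above the reactant at its lowest located minimum at ωB97M-V/def2-TZVP//B3LYP-D3(BJ)/def2-SVP in the gas phase.

Now change the treatment of the low modes. The saddle point then stands at a 38.3 kcal/mol barrier in free energy (low modes after Grimme, 1 atm) above the reactant at its lowest located minimum at ωB97M-V/def2-TZVP//B3LYP-D3(BJ)/def2-SVP in the gas phase.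

The standard state comes next, for each of those two treatments. The harmonic form gives a 38.6 kcal/mol barrier in free energy (harmonic, 1 M) above the reactant at its lowest located minimum at ωB97M-V/def2-TZVP//B3LYP-D3(BJ)/def2-SVP in the gas phase. The low-mode form gives a 38.3 kcal/mol barrier in free energy (low modes after Grimme, 1 M) above the reactant at its lowest located minimum at ωB97M-V/def2-TZVP//B3LYP-D3(BJ)/def2-SVP in the gas phase.

One question remains: where does the count start? The reactant has its lowest minimum, and the path has a minimum of its own at its reactant end. Every barrier so far starts from the first of these. Starting from the second, the calculation has a 42.1 kcal/mol barrier in electronic energy above the minimum at the reactant end of the path at ωB97M-V/def2-TZVP//B3LYP-D3(BJ)/def2-SVP in the gas phase.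

Where does the step lead? It closes on a 1.3 kcal/mol reaction energy in electronic energy between the minima at the two ends of the path at ωB97M-V/def2-TZVP//B3LYP-D3(BJ)/def2-SVP in the gas phase. Beside it stands a 0.1 kcal/mol reaction energy in electronic energy between the minima at the two ends of the path at B3LYP-D3(BJ)/def2-SVP in the gas phase.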